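`F[C:7]([CH2:5][CH2:9][CH:6]=[CH2:1])=[CH2:8]`

Notes to self on the rearrangement of `C=CCCC(=C)F`, bonds to be made and broken up front. C1-C8 forms. C9-C5 breaks. Those are the two sigma changes, and the rest is a reshuffling of the two alkene units around them. Labelled, the whole thing is `F[C:7]([CH2:5][CH2:9][CH:6]=[CH2:1])=[CH2:8]>>F[C:7](=[CH2:5])[CH2:8][CH2:1][CH:6]=[CH2:9]`.

Reading the reactant `F[C:7]([CH2:5][CH2:9][CH:6]=[CH2:1])=[CH2:8]`: C7 carries the fluorine and is double-bonded to the methylene end C8. C7 is also joined to C5, C5 to C9, C9 to C6, and C6 is double-bonded to the terminal C1. So the chain C8, C7, C5, C9, C6, C1 has six carbons with an alkene at each end and the breaking bond in the middle. Joining its two termini makes a ring of six reacting atoms, and the calculated transition state has that ring as a chair.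

The pi bonds, as drawn: C6-C9 rises to a double bond. C5-C7 rises to a double bond. C1-C6 drops to a single bond. C7-C8 drops to a single bond. The fluorine stays on C7 throughout. Written without labels, the product `C=CCCC(=C)F` is the same string as the reactant, so only the atom labels tell the two ends of the path apart.

Questions I want answered along the way. Where on the path does the transition state lie? How far has each of the two sigma bonds come when the molecule gets there? Does the path run in one go or with a stop? How high is the climb?

Conventions, so that I do not mix things up later: bond orders are Wiberg bond orders in the IAO basis. Also, the level is B3LYP-D3(BJ)/def2-SVP in the gas phase and the energies are given in electronic energy, unless something else is named; a barrier is counted from the minimum at the reactant end of the path.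

On the stop question, the path runs in one stage. On location, the transition state lies at 50% of the stretch of the path in which the bonds change, and judged by how far the bond changes have come, the transition state is central.

What to look at there is the pair of distances across the ring, C1 to C8 on one side and C9 to C5 on the other, each with its bond order. The calculation gives that at 50% of the stretch of the path in which the bonds change the electronic energy at B3LYP-D3(BJ)/def2-SVP in the gas phase is 33.4 kcal/mol above the minimum at the reactant end of the path, with C1-C8 at 2.05 Å (bond order 0.49), C9-C5 at 2.05 Å (0.49). As for the relative progress of the pair, C9-C5 and C1-C8 are about equally far along at the transition state.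

That energy is the top of the path, and the calculation gives a 33.4 kcal/mol barrier in electronic energy above the minimum at the reactant end of the path at B3LYP-D3(BJ)/def2-SVP in the gas phase. A single point on the same geometry gives a 38.3 kcal/mol barrier in electronic energy above the minimum at the reactant end of the path at ωB97M-V/def2-TZVP//B3LYP-D3(BJ)/def2-SVP in the gas phase.

Next stop is the far end of the bond-changing stretch. The things to check there are again the two distances and their bond orders, plus where the energy stands relative to the starting minimum. The calculation gives that at 100% of the stretch of the path in which the bonds change the electronic energy at B3LYP-D3(BJ)/def2-SVP in the gas phase is 11.6 kcal/mol above the minimum at the reactant end of the path, with C1-C8 at 1.59 Å (bond order 0.94), C9-C5 at 2.59 Å (0.05).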